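How high is the barrier of the step `COC(=O)[C:2](C#N)=[N+:7]=[N-:3].C/[N:9]=[CH:4]/CCC#N>>COC(=O)[C@@:2]1(C#N)[N:7]=[N:3][N:9](C)[C@H:4]1CCC#N`, and what does that barrier come to at each of three levels of theory?

Two bonds form, C2-C4 and N3-N9. C2-C4 joins the diazo carbon to the imine carbon, and N3-N9 joins the end nitrogen of the diazo group to the imine nitrogen. No bond breaks outright as drawn: C2-N7 drops to a single bond and C4-N9 drops to a single bond, while N7-N3 is drawn double on both sides. The drawn product holds a five-membered ring of C2, N7, N3, N9 and C4. C2 keeps its ester and cyano groups, and N9 keeps its methyl group. The step drawn here, read from left to right, is a 1,3-dipolar cycloaddition of a diazo compound to an imine.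

The saddle point of this step and the minima on both sides were optimised at B3LYP-D3(BJ)/def2-SVP. At the saddle point the reacting atoms form a ring of five atoms, and the non-reacting carbonyl group on C2 has its oxygen on the same side of its bond to C2 as the double bond C2-N7, the arrangement called s-cis. The other two levels are single points on those geometries. How high does the saddle point stand above the separated molecules? What energy does the whole step carry? What do these two numbers come to at the other levels?

Unless the sentence names something else, read every energy as electronic energy at B3LYP-D3(BJ)/def2-SVP in the gas phase and every barrier as measured from the separated molecules. For the climb to the saddle point, the calculation arrives at a barrier that comes to 21.8 kcal/mol above the separated molecules, in electronic energy at B3LYP-D3(BJ)/def2-SVP in the gas phase. The whole step, read from left to right, carries a -14.6 kcal/mol reaction energy between the separate, relaxed molecules of the two sides, in electronic energy at B3LYP-D3(BJ)/def2-SVP in the gas phase.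

The first single point is PBE0-D3(BJ)/def2-SVP. What does it make of the same structures? The climb comes out as a barrier that comes to 21.0 kcal/mol above the separated molecules, in electronic energy at PBE0-D3(BJ)/def2-SVP//B3LYP-D3(BJ)/def2-SVP in the gas phase. For the whole step there stands a -22.2 kcal/mol reaction energy between the separate, relaxed molecules of the two sides, in electronic energy at PBE0-D3(BJ)/def2-SVP//B3LYP-D3(BJ)/def2-SVP in the gas phase. In electronic energy in the gas phase, the change from B3LYP-D3(BJ)/def2-SVP to PBE0-D3(BJ)/def2-SVP//B3LYP-D3(BJ)/def2-SVP moves the barrier, counted from the separated molecules, by 0.8 kcal/mol: the two values count as about the same.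

The second single point is ωB97X-D/def2-SVP, and the same two questions apply. Here the climb comes out as a barrier that comes to 24.9 kcal/mol above the separated molecules, in electronic energy at ωB97X-D/def2-SVP//B3LYP-D3(BJ)/def2-SVP in the gas phase. For the whole step there stands a -20.5 kcal/mol reaction energy between the separate, relaxed molecules of the two sides, in electronic energy at ωB97X-D/def2-SVP//B3LYP-D3(BJ)/def2-SVP in the gas phase. In electronic energy in the gas phase, the change from B3LYP-D3(BJ)/def2-SVP to ωB97X-D/def2-SVP//B3LYP-D3(BJ)/def2-SVP raises the barrier, counted from the separated molecules, by 3.1 kcal/mol.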